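Faced with the reaction `Clc1nc(nc(n1)Cl)N(CCC[C:9]#[CH:6])[C@@H](CC(C)C)C(=O)OC.[N+:2](=[N-:4])=[N:1]c1ccc(cc1)OC>>n1c(N(CCC[c:9]2[cH:6][n:1](-c3ccc(OC)cc3)[n:2][n:4]2)[C@H](C(=O)OC)CC(C)C)nc(Cl)nc1Cl`, the forecaster thought the alkyne would behave like a simple alkyl alkyne. The forecaster was shown the drawings, the changing bonds, the method and the questions, and no number. The forecaster reasoned that a dichlorotriazine three methylene groups away could not affect the orbitals of the alkyne through the chain. The para-methoxy group was expected to make the azide slightly richer in electrons, with only a small effect on so neutral a partner. The main cost would be bending the azide and the alkyne out of linearity, and early bonding would repay that cost only in part. The transition state should gain dispersion contact between the anisyl ring and the triazine or the side chain, and that contact should lower the barrier somewhat. The forecaster argued that the end nitrogen N4 would carry much of the dipole's negative charge. The internal carbon C9 could carry developing positive charge with help from its alkyl substituent. C9-N4 should therefore be the shorter of the two forming bonds at the transition state. The bond from N1 to C6 should be the longer one, since N1 would have to bend.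

In the drawn structures, C6 is the terminal alkyne carbon and C9 the internal one, while N1 bears the anisyl ring and N4 is the end nitrogen of the azide. In the product, C6-N1 and C9-N4 are new bonds, and C6 and C9 sit in the triazole ring with N1, N2 and N4. As drawn, the step is a cycloaddition of an azide to a terminal alkyne that gives the 1,4-triazole. Behind energies and structures stands OrbMol v2, which is a neural network potential. The potential imitates ωB97M-V with def2-TZVPD. Energies and geometries both include a correction from a small network trained on similar steps at the potential's target DFT level. Barriers count from the isolated molecules, as gas-phase electronic energy.

For this step the calculation yields a 17.4 kcal/mol barrier. The blind guess of 19.0 kcal/mol for the barrier turned out 1.6 kcal/mol too high. The two sides of the step are separated by a reaction energy of -77.6 kcal/mol, between the separated, relaxed molecules of the two sides. The barrier belongs to one initial conformer.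

Next comes the structure of the saddle point itself. Charges and Wiberg bond orders are from GFN2-xTB. The alkyne bond C6-C9 and the azide bonds N1-N2 and N2-N4 belong to the reacting atoms as well, and the optimised structure shows a bond order of 2.58 for C6-C9 at the transition state, a bond order of 1.44 for N1-N2 and a bond order of 2.06 for N2-N4. The two forming bonds carry a bond order of 0.24 for C6-N1 and a bond order of 0.27 for C9-N4. The finished triazole offers the comparison for their lengths, with C6-N1 measuring 1.35 Å at the product end of the path and a C9-N4 distance of 1.36 Å at the product end. The saddle point has C6-N1 at 2.15 Å. The guess of 2.21 Å for C6-N1 was 0.06 Å too long. The bond to the end nitrogen comes out at a C9-N4 distance of 2.14 Å in the transition state. The forecast of 2.04 Å for C9-N4 proved 0.10 Å too short.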